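The forecaster thought of the four-membered ring before anything else. We put the step on the board for all of us to read: `C[N:1](C)C.C1C[CH2:2][C@@H:9]1[Cl:5]>>C[NH+:1](C)C.[Cl-:5].C1C[CH:2]=[CH:9]1`. As drawn, from left to right, this step is an E2 elimination from an alkyl halide with an amine as the base. Partner A is `C[N:1](C)C`, which bears N1, and partner B is `[Cl:5][CH:9]1CC[CH2:2]1`, which bears C2, Cl5, H2 and C9. Partner B carries a ring of four carbon atoms. Cl5 stands on C9, and H2 stands on its neighbour C2. Reading across the arrow, N1-H2 forms, H2-C2 breaks, C9-Cl5 breaks and C2-C9 rises to a double bond.

The forecaster pictured H2 and Cl5 anti across C2-C9 and reasoned that a ring of this size would give worse overlap than an open chain. The forecaster judged the amine no strong base and chloride a middling leaving group, and it concluded that the step would need a strong push. The forecaster expected a barrier above that of an open-chain elimination with a better leaving group. The forecaster argued that the poor leaving group and the ring would oblige C9-Cl5 to stretch a great deal for the double bond to form. The forecaster assumed that proton transfer to a tertiary amine would be fairly advanced at the saddle point, since nitrogen would be a weaker base than the developing carbanion required. N1-H2 should therefore be clearly shorter than a loose contact and longer than the finished bond. The forecaster concluded that a stretched C9-Cl5 and an advanced proton transfer with substantial charge separation would place the transition state late, closer to the products than to the encounter complex.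

Now we wipe nothing off the board and go to the calculation, one question at a time. How high does the climb go? We need our bookkeeping first: barriers are counted from the complex of the two partners; unless something else is named they are given in electronic energy, in a conductor-like polarizable continuum model of acetonitrile, at ωB97M-V/def2-TZVP//B3LYP-D3(BJ)/ma-def2-SVP (with p functions on hydrogen); the geometries were optimised in that medium too. In the calculation, on the geometries optimised at B3LYP-D3(BJ)/ma-def2-SVP (with p functions on hydrogen), the saddle point's and those of the minima on both sides, the barrier in electronic energy above the complex of the two partners in a conductor-like polarizable continuum model of acetonitrile comes to 21.1 kcal/mol at B3LYP-D3(BJ)/ma-def2-SVP (with p functions on hydrogen), 32.2 kcal/mol at M06-2X/def2-TZVP, 28.4 kcal/mol at PBE0-D3(BJ)/def2-TZVP, 30.7 kcal/mol at ωB97X-D/def2-TZVP and 32.4 kcal/mol at ωB97M-V/def2-TZVP. The blind forecast of 28.0 kcal/mol for the barrier in electronic energy above the complex of the two partners at ωB97M-V/def2-TZVP//B3LYP-D3(BJ)/ma-def2-SVP (with p functions on hydrogen) in a conductor-like polarizable continuum model of acetonitrile was 4.4 kcal/mol too low. For the two ends of the path, the calculation has a 1.6 kcal/mol reaction energy in electronic energy between the minima at the two ends of the path at ωB97M-V/def2-TZVP//B3LYP-D3(BJ)/ma-def2-SVP (with p functions on hydrogen) in a conductor-like polarizable continuum model of acetonitrile. The path runs in one stage.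

We go to the lengths next, and we take each one with the bond it belongs to, beginning with the bond to chlorine. The optimised structures have C9-Cl5 at 1.83 Å at the reactant end of the path and C9-Cl5 at 2.53 Å at the transition state. The forecast of 2.45 Å for C9-Cl5 was 0.08 Å too short, which counts as a hit. Now the hydrogen on its way to nitrogen: the computed path has N1-H2 at 1.04 Å at the product end of the path and N1-H2 at 1.52 Å at the transition state. The forecast of 1.30 Å for N1-H2 was 0.22 Å too short. On the carbon side of that hydrogen we find H2-C2 at 1.10 Å at the reactant end of the path and H2-C2 at 1.25 Å at the transition state.

We add a second measure of the bonds, and a convention with it: by bond order is meant the Wiberg bond order in the IAO basis, by charge the IAO charge, at B3LYP-D3(BJ)/ma-def2-SVP (with p functions on hydrogen). We take the frontier orbitals of the two partners along the way: the gap from the HOMO of partner A to the LUMO of partner B at B3LYP-D3(BJ)/ma-def2-SVP (with p functions on hydrogen), 6.1 eV, is smaller than the gap from the HOMO of partner B to the LUMO of partner A at B3LYP-D3(BJ)/ma-def2-SVP (with p functions on hydrogen), 8.4 eV. Then comes the charge that passes between them: partner A has given up 0.30 e of charge at the transition state, and partner B has taken up 0.30 e of charge at the transition state. Chlorine is the atom to watch, with Cl5 with a charge of -0.20 e at the reactant end of the path and Cl5 with a charge of -0.76 e at the transition state. On the side of the base we have N1 with a charge of -0.25 e at the reactant end of the path and N1 with a charge of -0.13 e at the transition state.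

What do the bonds themselves look like at the top of the climb? The three bonds on the board that form or break show an N1-H2 bond order of 0.28, an H2-C2 bond order of 0.57 and a C9-Cl5 bond order of 0.30. The ring bond between the two carbons shows a C2-C9 bond order of 1.32.

How far has each bond come along its own change? N1-H2 stands at 34% of its change in bond order, and H2-C2 stands at 42% of its change in bond order. For the bond to chlorine, C9-Cl5 stands at 67% of its change in bond order. C9-Cl5 is further along than H2-C2 at the transition state, and at the transition state, N1-H2 is less advanced than C9-Cl5. Along the path H2-C2 and N1-H2 change together. On average the three forming and breaking bonds stand at 48% of their change in bond order at the transition state. The blind forecast that the transition state would be late does not hold: the saddle point is central.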